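Drawn as `C[Si:5](C)(C)[N:9](c1ccccc1F)[CH:7]=[O:4]>>C[Si:5](C)(C)[O:4]/[CH:7]=[N:9]/c1ccccc1F`, the reaction starts from a formamide whose nitrogen, N9, bears no hydrogen: N9 carries a trimethylsilyl group through Si5, a formyl group through C7 and an ortho-fluorophenyl ring. The step drawn here, read from left to right, is a 1,3-shift of a silyl group from nitrogen to oxygen.

Si5 bears three methyl groups in addition to N9. C7 is the formyl carbon: it bears one hydrogen, is joined to N9 by a single bond and is joined to O4 by a double bond. O4 has C7 as its sole neighbour in the reactant. The reacting atoms thus form the chain Si5, N9, C7, O4, with Si5 and O4 at its two ends and unbonded to each other. The aryl group is a six-membered carbon ring attached through one ring carbon to the nitrogen, and the fluorine stands on the neighbouring ring carbon. Neither structure carries a formal charge, and the two structures contain the same atoms, so reactant and product are isomers. The equation has a single molecule on each side. Four bonds change between the labelled atoms. Si5-N9 breaks and Si5-O4 forms, while N9-C7 rises to a double bond and C7-O4 drops to a single bond. The three methyl groups, the fluorine, the aryl ring and the hydrogen on C7 take part in none of these changes. In the product, `C[Si:5](C)(C)[O:4]/[CH:7]=[N:9]/c1ccccc1F`, a silyl formimidate, O4 bears Si5 and C7, and N9 bears the aryl ring and is doubly bonded to C7.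

In this class one molecule passes through the saddle point; level, geometries and harmonic frequencies: B3LYP-D3(BJ)/def2-SVP, gas phase; both barriers count from the reactant at its lowest located minimum. Added here is the change in zero-point energy, the energy that a molecule's vibrations keep even at absolute zero. This reaction's barrier: 21.2 kcal/mol in electronic energy, 20.7 kcal/mol with zero-point energy; the correction is -0.5 kcal/mol. 104 reactions of the class are counted: their median correction is -0.5 kcal/mol, and four of five run from -0.8 kcal/mol to -0.3 kcal/mol. A margin of 0.3 kcal/mol around the electronic barrier less 0.5 kcal/mol took in at least four in five of these reactions: keep it for a further reaction. Here: 20.7 kcal/mol with the median correction, 20.7 kcal/mol by the calculation: 0.0 kcal/mol apart, inside the margin.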